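Start with what cannot be disputed, the shared starting molecule: `C[N+:4](C)([C@@H:8](C1CCC1)[CH:6]=[CH2:2])[O-:9]`. What does the drawing say? N4 bears the plus sign and O9 the minus sign. Two methyl groups stand on N4, and the nitrogen is bonded to O9 and to C8. The ring in the drawing is a cyclobutane, four carbons in all. That ring is bonded to C8, and C8 also carries the vinyl group, with C6 next to C8 and C2 as the methylene end.

What has to change? The reaction as drawn for the E-alkene is `C[N+:4](C)([C@@H:8](C1CCC1)[CH:6]=[CH2:2])[O-:9]>>C[N:4](C)[O:9][CH2:2]/[CH:6]=[CH:8]/C1CCC1`. C2-O9 forms and C8-N4 breaks, while nitrogen and oxygen stay bonded to each other. C6-C8 rises to a double bond and C2-C6 drops to a single bond. One bond forms and one breaks, and these are the same on both paths, so bond changes alone cannot tell the paths apart.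

The fork lies in the name of the product. One path ends in the E-alkene `CN(C)OC/C=C/C1CCC1`, the other in the Z-alkene `CN(C)OC/C=C\C1CCC1`. Across the new double bond, the cyclobutane ring and the oxygen-bearing methylene stand on opposite sides in the first and on the same side in the second. The drawings leave two things open. What does each saddle point look like, and how high does each barrier stand above the common start?

Take the E-alkene path. Its optimised structure has lengths of 2.31 Å for C2-O9 and 2.12 Å for C8-N4 at the E-alkene transition state. Any talk of how far a bond has come needs one convention: charges are IAO charges and bond orders are Wiberg bond orders in the IAO basis, at B3LYP-D3(BJ)/def2-SVP. Which of the two bonds has come further here? At the E-alkene transition state, C2-O9 is less advanced than C8-N4.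

The same two questions go to the Z-alkene path, whose saddle point has lengths of 2.24 Å for C2-O9 and 2.23 Å for C8-N4 at the Z-alkene transition state. Again the two bonds are compared: at the Z-alkene transition state, C2-O9 is less advanced than C8-N4.

Lengths leave the height of each barrier open. Energies here carry one convention: the setting, unless another is named: electronic energy, ωB97M-V/def2-TZVP//B3LYP-D3(BJ)/def2-SVP, the gas phase, with a barrier measured from the reactant at its lowest located minimum. For the fork itself, from the E-alkene path to the Z-alkene path the barrier in electronic energy above the reactant at its lowest located minimum at ωB97M-V/def2-TZVP//B3LYP-D3(BJ)/def2-SVP in the gas phase goes up by 4.1 kcal/mol, from 21.3 kcal/mol to 25.4 kcal/mol. Set side by side, the E-alkene path is favoured over the Z-alkene path, of the paths computed.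

A sceptic asks for a second reading of the same saddle points. In the calculation, the barrier in electronic energy above the reactant at its lowest located minimum at B3LYP-D3(BJ)/def2-SVP in the gas phase on the Z-alkene path, 14.1 kcal/mol, is higher than that on the E-alkene path, 10.6 kcal/mol.

Could the gap already be visible in the products? The reaction energy in electronic energy between the reactant and the product, each at its lowest located minimum at ωB97M-V/def2-TZVP//B3LYP-D3(BJ)/def2-SVP in the gas phase on the E-alkene path, -12.4 kcal/mol, and that on the Z-alkene path, -11.9 kcal/mol, are about the same.

Where along its path does each saddle point stand? The E-alkene transition state is early, while the Z-alkene transition state is central.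

What of the carbon ends of the changing bonds? The two paths are about the same in the charge on C2 and the charge on C8, all at the transition state. Nitrogen offers a number worth checking: the charge on N4 at the E-alkene transition state, 0.18 e, is more positive than that at the Z-alkene transition state, 0.15 e. Turning to oxygen, the two saddle points show O9 with a charge of -0.49 e at the E-alkene transition state and O9 with a charge of -0.47 e at the Z-alkene transition state.

Back to the two bonds, one at a time. For the forming bond, C2-O9 at the E-alkene transition state, 2.31 Å, is longer than that bond at the Z-alkene transition state, 2.24 Å. For the breaking bond, C8-N4 at the E-alkene transition state, 2.12 Å, is shorter than that bond at the Z-alkene transition state, 2.23 Å.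

And the C8-N4 distance at the transition state: does it go along with the barrier?

In this pair the lower barrier in electronic energy above the reactant at its lowest located minimum at ωB97M-V/def2-TZVP//B3LYP-D3(BJ)/def2-SVP in the gas phase goes with the shorter C8-N4 distance at the transition state.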